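`c1coc([C:2]2=[CH:6][CH2:9][C:5](=[O:8])[CH2:4]2)n1`

What sits at the reacting atoms as drawn? C2 carries an oxazole ring, joined through the ring carbon between its oxygen and its nitrogen, and C5 carries the carbonyl oxygen O8: `c1coc([C:2]2=[CH:6][CH2:9][C:5](=[O:8])[CH2:4]2)n1>>[O+:8]#[C-:5].c1coc([C:2]([CH:6]=[CH2:9])=[CH2:4])n1`. The step drawn here, read from left to right, is a cheletropic loss of carbon monoxide from a cyclic ketone to a diene.

Start with the molecule on the left, and read its ring for yourself. It has five members, all of them carbon, and it runs C2, C6, C9, C5, C4 and back to C2. Which atoms carry hydrogen? C6 bears one, while C9 and C4 are methylene groups with two each. C2 bears none, and its three neighbours are C6, C4 and the oxazole ring. The ring's carbon-carbon double bond is C2-C6, and C5 is the ketone carbon, flanked by the two methylene groups. C9 is joined to C6 and C4 is joined to C2, so the ketone carbon is bonded to neither alkene carbon.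

What has to break? Two bonds: C9-C5 and C4-C5, the two ring bonds at the ketone carbon. C5 then keeps O8 as its one partner, and carbon monoxide is the first product on the right. How is that molecule drawn? C5-O8, a double bond in the ketone, is drawn as a triple bond, with a formal negative charge on C5 and a formal positive charge on O8.

And what is new in the diene? The ring is open: C2-C4 rises to a double bond, C9-C6 rises to a double bond, and C6-C2 drops to a single bond. C4 and C9 are now methylene ends of the chain, and the oxazole ring stands on C2, the inner carbon next to C4.

Counted from the reactant at its lowest located minimum; in this class one molecule passes through the saddle point; all at B3LYP-D3(BJ)/def2-SVP in the gas phase, the geometries and harmonic frequencies too. Zero-point energy is what a molecule's vibrations keep at absolute zero; a barrier takes in its change from starting point to saddle point. 53.2 kcal/mol in electronic energy, 50.7 kcal/mol with zero-point energy: a correction of -2.5 kcal/mol. 383 reactions of the class are counted: their median correction is -2.5 kcal/mol, and four of five run from -2.8 kcal/mol to -2.3 kcal/mol. A margin of 0.3 kcal/mol around the electronic barrier less 2.5 kcal/mol took in at least four in five of these reactions: keep it for a further reaction. For this reaction the median correction gives 50.7 kcal/mol, the computed barrier 50.7 kcal/mol: a gap of 0.0 kcal/mol, inside the margin.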